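`C[C:3]#[N+:7][N-:8]c1ccccc1.C[CH:4]=[CH2:5]`

We change one group: the methyl group on C4 becomes a methylseleno group, and nothing else changes. Let us put the methyl member on the board as a reaction, `C[C:3]#[N+:7][N-:8]c1ccccc1.C[CH:4]=[CH2:5]>>C[C:3]1=[N:7][N:8](c2ccccc2)[CH2:5][C@H:4]1C`. The methylseleno member brings `C=C[Se]C` to the very same partner, `CC#[N+][N-]c1ccccc1`, and ends in `C[Se][C@H]1CN(c2ccccc2)N=C1C`.

Reading the drawing, two bonds form in each member: C3-C4 and N8-C5. C4-C5 drops to a single bond, C3-N7 goes from drawn triple to drawn double, and the atoms C3, N7, N8, C5 and C4 close into a ring of five. The group we changed stands directly on C4, an atom that gains a bond, while C5, its neighbour, bears two hydrogens in both members.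

What does the swap on C4 do to the height of the barrier? Does it show up at C3-C4, the bond its own carbon makes, at N8-C5, the bond at the neighbouring carbon, or at both? And where does the step end in each member?

Before we write any energy on the board, the setting, unless another is named: electronic energy, ωB97M-V/def2-TZVP//B3LYP-D3(BJ)/def2-SVP, the gas phase, with a barrier measured from the separated molecules. For the barrier itself, going from the methyl member to the methylseleno member lowers the barrier in electronic energy above the separated molecules at ωB97M-V/def2-TZVP//B3LYP-D3(BJ)/def2-SVP in the gas phase by 1.9 kcal/mol, from 6.8 kcal/mol to 4.9 kcal/mol.

Now we look inside each member's transition state. For what comes next, bond orders are Wiberg bond orders in the IAO basis and charges are IAO charges, at B3LYP-D3(BJ)/def2-SVP. Where on the path do we stand? The transition state is early in both members.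

We begin at the carbon we touched, with C3-C4, and ask what charge its two ends carry. On the C4 end, the charge on C4 at the transition state of the methylseleno member, -0.29 e, is more negative than that at the transition state of the methyl member, -0.14 e. At the C3 end, the charge on C3 at the transition state of the methyl member, 0.06 e, is more negative than that at the transition state of the methylseleno member, 0.09 e.

Then we walk over to N8-C5, the bond that closes the ring at the carbon bearing two hydrogens, and ask how evenly the two new bonds are changing. The two members are about the same in the mean share of their change in bond order that the two forming bonds have made, the charge on N8, the charge on C5 and the synchronicity, all at the transition state.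

The two drawn products differ only in the group on C4, and we can now ask where each step lands. The reaction energy in electronic energy between the separate, relaxed molecules of the two sides at ωB97M-V/def2-TZVP//B3LYP-D3(BJ)/def2-SVP in the gas phase for the methyl member, -68.3 kcal/mol, is higher than that for the methylseleno member, -70.7 kcal/mol.

How far does the effect on the barrier hang on the level we use? The barrier in electronic energy above the separated molecules at B3LYP-D3(BJ)/def2-SVP in the gas phase for the methylseleno member, 1.3 kcal/mol, is lower than that for the methyl member, 3.4 kcal/mol.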